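In `COC(=O)[N:9]=[N+:3]=[N-:5].C/[CH:7]=[CH:6]\C1OCCO1>>COC(=O)[N:9]1[N:3]=[N:5][C@@H:6](C2OCCO2)[C@H:7]1C`, the end nitrogen N9 of the azide carries a methoxycarbonyl group, and the alkene carbons bear a methyl group on C7 and a dioxolane ring on C6. These two alkene substituents stand cis to each other across C7-C6. The new bonds are N9-C7 and N5-C6. C7-C6 drops to a single bond, and N9-N3 drops to a single bond. The drawn product holds a five-membered ring of N9, N3, N5, C6 and C7. The step drawn here, read from left to right, is a 1,3-dipolar cycloaddition of an azide to an alkene.

The forecaster reasoned that the carbamate group on N9 would pull electron density from the azide and make it a better acceptor. It reasoned that the methyl group on C7 would make the alkene mildly electron-rich. The forecaster expected this pairing to lower the barrier somewhat. It expected the cis arrangement to raise the barrier a little, since both substituents would be pushed toward each other in the forming ring. The forecaster reasoned that two new sigma bonds to nitrogen should make the step clearly exothermic. It expected the new ring, the lost stabilisation of the azide and the cis substituents to temper that release.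

Energies are given in electronic energy at ωB97M-V/def2-TZVP//B3LYP-D3(BJ)/def2-SVP in the gas phase and a barrier is counted from the separated molecules, unless something else is named. For the climb to the saddle point, the calculation gives a 19.2 kcal/mol barrier at ωB97M-V/def2-TZVP//B3LYP-D3(BJ)/def2-SVP in the gas phase, in electronic energy, above the separated molecules. On the height of that saddle point, the blind forecast of 21.0 kcal/mol for the barrier in electronic energy above the separated molecules at ωB97M-V/def2-TZVP//B3LYP-D3(BJ)/def2-SVP in the gas phase turned out 1.8 kcal/mol too high, which counts as a hit.

Turning to the level of theory, one set of structures, the saddle point and the minima on both sides as optimised at B3LYP-D3(BJ)/def2-SVP, gives a barrier in electronic energy above the separated molecules in the gas phase of 10.8 kcal/mol at B3LYP-D3(BJ)/def2-SVP, 18.5 kcal/mol at B3LYP/6-31G(d), 9.9 kcal/mol at B3LYP-D3(BJ)/6-31G(d), 18.4 kcal/mol at ωB97X-D/6-311+G(d,p) and 19.2 kcal/mol at ωB97M-V/def2-TZVP. Three of these values can now be set against the value from the level that produced the geometries. In the first comparison, with B3LYP-D3(BJ)/def2-SVP as the reference, B3LYP/6-31G(d)//B3LYP-D3(BJ)/def2-SVP gives a barrier, counted from the separated molecules, that is 7.7 kcal/mol higher, in electronic energy in the gas phase. In the second, with B3LYP-D3(BJ)/def2-SVP as the reference, B3LYP-D3(BJ)/6-31G(d)//B3LYP-D3(BJ)/def2-SVP moves the barrier, counted from the separated molecules, by no more than 0.9 kcal/mol, in electronic energy in the gas phase: the two values count as about the same. In the third, with B3LYP-D3(BJ)/def2-SVP as the reference, ωB97X-D/6-311+G(d,p)//B3LYP-D3(BJ)/def2-SVP gives a barrier, counted from the separated molecules, that is 7.6 kcal/mol higher, in electronic energy in the gas phase.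

The medium is the last setting varied, with two continuum models for each of two solvents. At B3LYP-D3(BJ)/def2-SVP, in electronic energy, a conductor-like polarizable continuum model of acetonitrile in place of the gas phase raises the barrier, counted from the separated molecules, by 2.5 kcal/mol, while at B3LYP-D3(BJ)/def2-SVP, in electronic energy, the SMD (solvation model based on density) continuum model of acetonitrile in place of the gas phase moves the barrier, counted from the separated molecules, by 1.0 kcal/mol: the two values count as about the same. At B3LYP-D3(BJ)/def2-SVP, in electronic energy, a conductor-like polarizable continuum model of toluene in place of the gas phase raises the barrier, counted from the separated molecules, by 1.5 kcal/mol, while at B3LYP-D3(BJ)/def2-SVP, in electronic energy, the SMD (solvation model based on density) continuum model of toluene in place of the gas phase moves the barrier, counted from the separated molecules, by 0.1 kcal/mol: the two values count as about the same.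

Where does the step lead? The path ends with a -28.4 kcal/mol reaction energy at ωB97M-V/def2-TZVP//B3LYP-D3(BJ)/def2-SVP in the gas phase, in electronic energy, between the minima at the two ends of the path. The step also carries a -23.4 kcal/mol reaction energy at B3LYP-D3(BJ)/def2-SVP in the gas phase, in electronic energy, between the minima at the two ends of the path. The two sides show a -34.2 kcal/mol reaction energy at ωB97M-V/def2-TZVP//B3LYP-D3(BJ)/def2-SVP in the gas phase, in electronic energy, between the separate, relaxed molecules of the two sides. The blind forecast of -26.0 kcal/mol for the reaction energy in electronic energy between the separate, relaxed molecules of the two sides at ωB97M-V/def2-TZVP//B3LYP-D3(BJ)/def2-SVP in the gas phase turned out 8.2 kcal/mol too high.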